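Start with what hangs on the reacting atoms in `CCC(=O)[N-:8][N+:3](C)=[CH2:2].OC[C:5]#[CH:7]>>CCC(=O)[N:8]1[N:3](C)[CH2:2][CH:7]=[C:5]1CO`: a propanoyl group on N8, a methyl group on N3 and a hydroxymethyl group on C5. As drawn, from left to right, this step is a 1,3-dipolar cycloaddition of an azomethine imine to an alkyne. What is each molecule? On the left, the azomethine imine has a methylene end, C2, double-bonded to N3, which carries the positive formal charge; N8, bonded to N3, carries the negative one. Its partner is propargyl alcohol, in which C7 is the terminal alkyne carbon with one hydrogen and C5 is the inner alkyne carbon. What is new on the right? Two bonds form: C2-C7 joins the methylene end to the terminal alkyne carbon, and N8-C5 joins the acylated nitrogen to the inner alkyne carbon. Does any bond break? As drawn, none does. C2-N3 drops to a single bond, and C7-C5 drops to a double bond. The product is a single neutral molecule with a five-membered ring of N8, N3, C2, C7 and C5. In that ring, the carbon bearing the hydroxymethyl group is bonded to the nitrogen bearing the propanoyl group.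

All energies are electronic energies in the gas phase; reaction energies are differences between the separate, relaxed molecules of the two sides; only the level of the energy changes: the geometries are those of B3LYP-D3(BJ)/def2-SVP. From B3LYP-D3(BJ)/def2-SVP to ωB97M-V/def2-TZVP this step's reaction energy goes from -72.3 kcal/mol to -69.2 kcal/mol, a shift of +3.1 kcal/mol. For this class (137 counted steps), the shift has a median of +1.7 kcal/mol, eight of ten from +0.7 kcal/mol to +2.8 kcal/mol; this step is among those counted and lies over that span. On a further step of the class, the reaction energy at ωB97M-V/def2-TZVP is estimated as the one at B3LYP-D3(BJ)/def2-SVP plus 1.7 kcal/mol, usually to within 1.1 kcal/mol (how far the span above reaches from its median); the margin is on the shift between the two levels alone, not on how accurate either level is. Applied to this step, the rule turns -72.3 kcal/mol into -70.6 kcal/mol (plus 1.7 kcal/mol); the value computed at ωB97M-V/def2-TZVP is -69.2 kcal/mol; 1.4 kcal/mol apart, outside the margin.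

How often such an estimate holds was counted on some computed cases of the class; for further cases it may hold less often.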